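Acetyl on one nitrogen, methyl on the other, chlorine on one alkyne carbon: these are the groups at the reacting atoms of `CC(=O)[N-:1][N+:2](C)=[CH2:4].Cl[C:8]#[CH:5]>>CC(=O)[N:1]1[N:2](C)[CH2:4][CH:5]=[C:8]1Cl`.

The step drawn here, read from left to right, is a 1,3-dipolar cycloaddition of an azomethine imine to an alkyne.

What stands on the left? The azomethine imine `[CH2:4]=[N+:2](C)[N-:1]C(C)=O` is an open chain of three atoms. N1 bears the acetyl group and a formal negative charge. N2 bears the methyl group and a formal positive charge, and it is double-bonded to C4, a methylene end. The alkyne `[CH:5]#[C:8]Cl` has C5 and C8 joined by a triple bond, with chlorine on C8 and hydrogen on C5.

What stands on the right? The product `CC(=O)[N:1]1[C:8](Cl)=[CH:5][CH2:4][N:2]1C` is a single molecule with a five-membered ring. The formal charges of N1 and N2 are gone.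

Which bonds are new? Two bonds form: C4-C5 and N1-C8.

Which bonds are gone? No pair of atoms bonded on the left is parted on the right. C4-N2 drops to a single bond. C5-C8, triple on the left, is a double bond on the right.

Which end meets which? Each partner has two unlike ends. The drawing pairs C4 with C5 and N1 with C8, and this places the chlorine on the ring carbon bonded to the nitrogen with the acetyl group.

For both reaction energies the reactant side's energy is taken off the product side's: a difference between the separate, relaxed molecules of the two sides; the level is B3LYP-D3(BJ)/def2-SVP in the gas phase, for geometries and harmonic frequencies too; the class is one in which two molecules become one; each species counts as an ideal gas at 1 atm, 298.15 K.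

In electronic energy the reaction energy is -64.1 kcal/mol, in free energy -47.7 kcal/mol: this step's correction comes to +16.4 kcal/mol.

The entropy term alone comes to +13.7 kcal/mol: the product is one molecule where two moved and turned freely, and that motion is now vibration; zero-point energy and thermal enthalpy make up the other +2.7 kcal/mol of the correction.

Leaving the class aside and counting all 22,021 computed steps in which two molecules become one, none larger than 28 non-hydrogen atoms, the median correction is +18.1 kcal/mol, four in five from +16.1 kcal/mol to +19.7 kcal/mol; for a similar step of a class not counted here: add 18.1 kcal/mol to its electronic reaction energy; margin 2.0 kcal/mol. That margin comes from the classes counted, most of them cycloadditions, and does not hold for every class: many steps that join two molecules add only about 15 kcal/mol.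

In this class by itself 137 steps are counted: a median correction of +18.1 kcal/mol, with four in five from +16.6 kcal/mol to +19.4 kcal/mol; the step told here stands under that range.

For a further step of the class: add 18.1 kcal/mol to its electronic reaction energy to obtain the one in free energy; margin 1.5 kcal/mol (how far that range reaches from its median); neither margin says how accurate a reaction energy is at this level: each measures the spread of the correction.

This step by the coarser rule: -46.0 kcal/mol, against -47.7 kcal/mol from the calculation, a gap of 1.7 kcal/mol, inside that rule's margin of 2.0 kcal/mol.

By the class's rule the estimate is -64.1 kcal/mol plus 18.1 kcal/mol, or -46.0 kcal/mol: a gap of 1.7 kcal/mol to the computed -47.7 kcal/mol, outside that rule's margin of 1.5 kcal/mol; on this step neither rule is the closer.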